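How far have the two new bonds come by the time this pair reaches its transition state? Everything below builds toward that question. Start with the drawing: `c1ccc([N-:3][N+:8]#[CH:4])cc1.c1coc([CH:2]=[O:7])n1>>c1ccc([N:3]2[N:8]=[CH:4][O:7][C@@H:2]2c2ncco2)cc1`.

As drawn, from left to right, this step is a 1,3-dipolar cycloaddition of a nitrile imine to a carbonyl group. Partner A is `[CH:4]#[N+:8][N-:3]c1ccccc1`, which bears N3, C4 and N8, and partner B is `[O:7]=[CH:2]c1ncco1`, which bears C2 and O7.

Reading the left side: N3 carries the phenyl group and is joined to N8, and N8 is joined to C4, which bears one hydrogen. N3 has the formal minus charge, N8 the formal plus charge. In partner B, C2 is the carbonyl carbon; it bears one hydrogen and the oxazole ring, attached through the ring carbon between oxygen and nitrogen.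

Reading the right side: two bonds form, C4-O7 and N3-C2. The product has a five-membered ring of N3, N8, C4, O7 and C2, with the phenyl group on N3 and the oxazole ring on C2. No bond breaks as drawn. O7-C2 drops to a single bond. C4-N8 is drawn triple on the left and double on the right.

Questions to carry forward. Do the two new bonds advance evenly, or does one get further? Which partner hands electrons to the other? What does it cost to bend each partner into shape? How high is the barrier, and where does the step end?

Now the transition state. The reacting atoms form a ring of five atoms in the optimised structure, with C4-O7 at 2.00 Å and N3-C2 at 2.32 Å at the transition state. For reference, the finished ring has C4-O7 at 1.36 Å at the product end of the path and N3-C2 at 1.46 Å.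

How far has each bond come? By bond order is meant the Wiberg bond order in the IAO basis, by charge the IAO charge, at B3LYP-D3(BJ)/def2-SVP. The new bonds stand at a bond order of 0.30 for C4-O7 at the transition state and a bond order of 0.24 for N3-C2. C4-O7 has made 28% of its change in bond order, and N3-C2 has made 23% of its change in bond order. At the transition state, C4-O7 and N3-C2 are about equally far along, with a synchronicity of 0.91 at the transition state. On average the two forming bonds stand at 26% of their change in bond order at the transition state, and this is an early transition state. Along the path the bonds change in one stage.

And what of C4-N8, O7-C2 and N8-N3? The saddle point has a bond order of 2.19 for C4-N8 at the transition state, a bond order of 1.56 for O7-C2 and a bond order of 1.33 for N8-N3.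

Next, the direction of electron flow. Partner A has given up 0.14 e of charge at the transition state, and partner B has taken up 0.14 e of charge at the transition state. Checking the carbon end of partner A, I have a charge of -0.15 e on C4 at the reactant end of the path against a charge of 0.02 e on C4 at the transition state. On the orbital side, the gap from the HOMO of partner B to the LUMO of partner A at B3LYP-D3(BJ)/def2-SVP, 6.1 eV, is larger than the gap from the HOMO of partner A to the LUMO of partner B at B3LYP-D3(BJ)/def2-SVP, 3.6 eV.

Energies from here on: energies are given in electronic energy with zero-point energy at PBE0-D3(BJ)/def2-TZVP//B3LYP-D3(BJ)/def2-SVP in the gas phase, unless something else is named, and a barrier is counted from the separated molecules. What does the bending cost? The electronic distortion energy of partner A at B3LYP-D3(BJ)/def2-SVP in the gas phase, 15.3 kcal/mol, is larger than that of partner B, 3.3 kcal/mol. The two bent partners then meet with an electronic interaction energy of -18.5 kcal/mol between the two distorted partners at the transition state at B3LYP-D3(BJ)/def2-SVP in the gas phase.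

How high is the step? The calculation gives a barrier of 3.6 kcal/mol in electronic energy with zero-point energy above the separated molecules at PBE0-D3(BJ)/def2-TZVP//B3LYP-D3(BJ)/def2-SVP in the gas phase. And where does it end? The step closes with a reaction energy of -49.0 kcal/mol in electronic energy with zero-point energy between the separate, relaxed molecules of the two sides at PBE0-D3(BJ)/def2-TZVP//B3LYP-D3(BJ)/def2-SVP in the gas phase.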